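How high is the barrier for this step, and which bonds have to change in it: `Fc1ccccc1[C:10]1=[C:2](Cl)[C:6](=[O:8])[C:7](=[O:3])[O:1]1>>[O+:3]#[C-:7].Fc1ccccc1[C:10](=[O:1])[C:2](Cl)=[C:6]=[O:8]`?

Start with the bonds. Two bonds break, O1-C7 and C7-C6, and the step joins no new pair of atoms. Everything else is a change of order between atoms that are already bonded. To see which ones, read the reactant `[O:3]=[C:7]1[O:1][C:10](c2ccccc2F)=[C:2](Cl)[C:6]1=[O:8]` as drawn. Its ring has five atoms: O1, C7, C6, C2 and C10. C10 carries the fluorophenyl group and C2 carries the chlorine, and these two carbons share the ring's double bond. C6 is a carbonyl carbon with O8, and C7 is a carbonyl carbon with O3, bonded to the ring oxygen O1 as well.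

Now take the two breaking bonds one atom at a time. C7 stays bonded to O3 alone once both are gone, and C7-O3 rises to a triple bond: that pair is the carbon monoxide `[C-:7]#[O+:3]`. O1 has lost its partner C7, and O1-C10 rises to a double bond, which makes C10 a ketone carbon bearing the fluorophenyl group. C10 now has a double bond to oxygen, and C2-C10 drops to a single bond. C6 has lost its partner C7 as well, and C6-C2 rises to a double bond. C6 stays doubly bonded to O8, so C6 ends up with two double bonds, one to C2 and one to O8, and that is the ketene carbon of `[O:8]=[C:6]=[C:2](Cl)[C:10](=[O:1])c1ccccc1F`. The ring has opened into a chain that runs O1, C10, C2, C6, O8, with the chlorine still on C2.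

That is the whole bookkeeping of the step. What does it cost?

Each number in a solvent rests on single points at the gas-phase geometries, in electronic energy at B3LYP-D3(BJ)/def2-SVP, and is set against the gas phase; the barrier is counted from the minimum at the reactant end of the path; up to 0.5 kcal/mol counts as about the same.

The calculation gives this ring opening a barrier of 32.6 kcal/mol in the gas phase.

With the conductor-like model, acetonitrile raises the barrier by 2.9 kcal/mol; toluene raises it by 1.5 kcal/mol.

With SMD, acetonitrile raises the barrier by 4.2 kcal/mol; toluene raises it by 2.7 kcal/mol.

For acetonitrile SMD leaves the barrier 1.3 kcal/mol above the conductor-like model's, the larger of the two gaps between the models.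

By charge is meant the IAO charge.

The labelled atoms are the ring atoms O1, C2, C6, C7 and C10 with the carbonyl oxygens O3 and O8: O1-C7 and C7-C6 break, O1-C10 and C6-C2 rise to double bonds, C7-O3 rises to a triple bond, C2-C10 drops to a single bond, and C6-O8 is drawn double on both sides.

The labelled atoms bear about as much charge, whatever its sign, at the transition state as at the reactant end of the path.

Take 100 steps computed alike whose labelled atoms bear about as much charge, signs aside, at the transition state: acetonitrile in the conductor-like model lowers the barrier in 51 of them, leaves it about the same in 33 and raises it in 16; this step is among the 16 with the higher barrier; in SMD acetonitrile raises this step's barrier.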